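`C[C@@:4]12CC[C@@H:1]([CH:3]=[N:9]1)[N:6]=[N:5]2>>C[C:4]1=[N:9][CH:3]=[CH:1]CC1.[N:6]#[N:5]`

`C[C@:4]12[C@@H](C(N)=O)C[C@H:1]([CH:3]=[N:9]1)[N:6]=[N:5]2>>C[C:4]1=[N:9][CH:3]=[CH:1]C[C@@H]1C(N)=O.[N:6]#[N:5]`

Read from left to right, both reactions drawn here are of one class: each is a retro-Diels-Alder loss of dinitrogen from the bridged adduct of an azine and an alkene or allene.

The two structures differ at one position: a ring hydrogen of the hydrogen member is replaced by a carbamoyl group in the carbamoyl member. That group stands on the ring carbon directly bonded to C4, so it sits next to a reacting atom and on no reacting atom itself. Each reactant is a bicycle with C4, which carries a methyl group, and C1, which carries a hydrogen, as its bridgeheads. Three bridges of two atoms join them: N5 and N6, doubly bonded to each other, with N5 on C4 and N6 on C1; N9 and C3, doubly bonded to each other, with N9 on C4 and C3 on C1; and a saturated two-carbon bridge, which holds the carbamoyl group in that member. In both members, C4-N5 and N6-C1 break, and no new bond joins atoms that were apart. As drawn, C4-N9 rises to a double bond, C1-C3 rises to a double bond, C3-N9 drops to a single bond, and N5-N6 rises to a triple bond. The products are dinitrogen and a monocyclic imine. The ring of that imine has six atoms, one of them nitrogen.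

The two barriers have the same kind of zero: the reactant at its lowest located minimum; no lower barrier is named where the two lie within 1.0 kcal/mol; both media use one set of geometries, optimised in the gas phase; the kind of energy and the level stay the same throughout: electronic energy, at B3LYP-D3(BJ)/def2-SVP.

The hydrogen member's barrier stands at 7.1 kcal/mol and the carbamoyl member's at 8.3 kcal/mol in the gas phase; the gap is 1.2 kcal/mol, and the lower barrier is the hydrogen member's.

For the hydrogen member the barrier in a conductor-like polarizable continuum model of toluene is 8.1 kcal/mol, for the carbamoyl member it is 9.0 kcal/mol, a gap of 0.9 kcal/mol: too close to call.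

The hydrogen member's barrier moves by +1.0 kcal/mol from the gas phase to the conductor-like model of toluene, the carbamoyl member's by +0.7 kcal/mol; the carbamoyl member's barrier less the hydrogen member's makes a gap of +1.2 kcal/mol before the change and of +0.9 kcal/mol after, a move of 0.3 kcal/mol.

Over 416 counted pairs, made of 385 reactions of this class, the same change of medium moves a barrier by 1.0 kcal/mol in the median and a pair's gap by 0.1 kcal/mol, sizes without sign; eight of ten gaps move by 0.2 kcal/mol or less; where the gap is called in the gas phase, in 71 pairs, the order holds in the conductor-like model of toluene in 58, turns in none and is too close to call in 13; this pair is among those counted.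

Should a further pair of this class come up, what the gap is in the gas phase serves as the estimate in the conductor-like model of toluene, and eight of ten stay within 0.2 kcal/mol of that; a single barrier is another matter: its median move, 1.0 kcal/mol, is at least twice the gap's, 0.1 kcal/mol; how true the continuum model is lies outside these numbers.

The gap of this pair moves by 0.3 kcal/mol, which lies beyond the 0.2 kcal/mol that covers eight cases of ten; and the order that is called in the gas phase cannot be called in the conductor-like model of toluene.

How often such an estimate holds was counted on some computed cases of the class; for further cases it may hold less often.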